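`C[Si:3](C)(C)[C:8](C1CC1)=[O:7]`

The carbonyl carbon C8 carries two groups, a trimethylsilyl group through Si3 and a cyclopropyl ring, and the carbonyl oxygen O7 carries nothing else. As drawn, the step reads `C[Si:3](C)(C)[C:8](C1CC1)=[O:7]>>C[Si:3](C)(C)[O:7][C:8]C1CC1`. As drawn, from left to right, this step is a 1,2-shift of silicon from carbon to oxygen in an acylsilane. The Si3-C8 bond breaks, the Si3-O7 bond forms and C8-O7 drops to a single bond. That leaves C8 with two neighbours, O7 and the cyclopropyl ring.

The forecaster reasoned that silicon should prefer oxygen to carbon as a partner. It reasoned that the lost carbon-oxygen double bond and the divalent carbon should weigh against that gain. The forecaster concluded that the product should lie above the reactant. The forecaster thought the oxygen and the cyclopropyl ring should both donate into the empty orbital on C8 and soften that cost. For the saddle point, the forecaster pictured silicon bridging C8 and O7. The forecaster judged that silicon should tolerate that bridge well, so the barrier should stay tied to the height of the product.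

How high is the climb? For everything below, the level is ωB97M-V/def2-TZVP//B3LYP-D3(BJ)/def2-SVP in the gas phase and the energies are given in electronic energy, unless something else is named; a barrier is counted from the reactant at its lowest located minimum. The calculation finds a barrier in electronic energy above the reactant at its lowest located minimum at ωB97M-V/def2-TZVP//B3LYP-D3(BJ)/def2-SVP in the gas phase that comes to 28.4 kcal/mol. For this climb, the blind forecast of 32.0 kcal/mol for the barrier in electronic energy above the reactant at its lowest located minimum at ωB97M-V/def2-TZVP//B3LYP-D3(BJ)/def2-SVP in the gas phase was 3.6 kcal/mol too high.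

The same saddle point can be quoted in other kinds of energy. Zero-point energy comes in with a barrier in electronic energy with zero-point energy above the reactant at its lowest located minimum at ωB97M-V/def2-TZVP//B3LYP-D3(BJ)/def2-SVP in the gas phase that comes to 27.3 kcal/mol. Enthalpy brings a barrier in enthalpy above the reactant at its lowest located minimum at ωB97M-V/def2-TZVP//B3LYP-D3(BJ)/def2-SVP in the gas phase that comes to 26.9 kcal/mol. The free energy step gives a barrier in free energy (harmonic, 1 atm) above the reactant at its lowest located minimum at ωB97M-V/def2-TZVP//B3LYP-D3(BJ)/def2-SVP in the gas phase that comes to 28.1 kcal/mol. Treating the low modes after Grimme leaves a barrier in free energy (low modes after Grimme, 1 atm) above the reactant at its lowest located minimum at ωB97M-V/def2-TZVP//B3LYP-D3(BJ)/def2-SVP in the gas phase that comes to 27.7 kcal/mol. The standard state of a free energy for a dissolved species is the fixed concentration to which that free energy is referred. On that footing the harmonic treatment has a barrier in free energy (harmonic, 1 M) above the reactant at its lowest located minimum at ωB97M-V/def2-TZVP//B3LYP-D3(BJ)/def2-SVP in the gas phase that comes to 28.1 kcal/mol. The low-mode treatment has a barrier in free energy (low modes after Grimme, 1 M) above the reactant at its lowest located minimum at ωB97M-V/def2-TZVP//B3LYP-D3(BJ)/def2-SVP in the gas phase that comes to 27.7 kcal/mol.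

The same geometries can also be priced with other methods. The barrier in electronic energy above the reactant at its lowest located minimum in the gas phase, always with the saddle point and the minima on both sides as optimised at B3LYP-D3(BJ)/def2-SVP, comes to 35.2 kcal/mol at B3LYP-D3(BJ)/def2-SVP, 28.7 kcal/mol at M06-2X/def2-TZVP, 30.5 kcal/mol at PBE0-D3(BJ)/def2-TZVP, 35.3 kcal/mol at ωB97X-D/def2-SVP and 28.4 kcal/mol at ωB97M-V/def2-TZVP. Starting from the method of the geometry, going from B3LYP-D3(BJ)/def2-SVP to M06-2X/def2-TZVP//B3LYP-D3(BJ)/def2-SVP, in electronic energy in the gas phase, lowers the barrier, counted from the reactant at its lowest located minimum, by 6.5 kcal/mol. Likewise, going from B3LYP-D3(BJ)/def2-SVP to PBE0-D3(BJ)/def2-TZVP//B3LYP-D3(BJ)/def2-SVP, in electronic energy in the gas phase, lowers the barrier, counted from the reactant at its lowest located minimum, by 4.7 kcal/mol. Finally, going from B3LYP-D3(BJ)/def2-SVP to ωB97X-D/def2-SVP//B3LYP-D3(BJ)/def2-SVP, in electronic energy in the gas phase, moves the barrier, counted from the reactant at its lowest located minimum, by 0.1 kcal/mol, which counts as about the same.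

That leaves where the step leads. The path closes with a reaction energy in electronic energy between the minima at the two ends of the path at ωB97M-V/def2-TZVP//B3LYP-D3(BJ)/def2-SVP in the gas phase that comes to 19.3 kcal/mol. The geometry's own method has a reaction energy in electronic energy between the minima at the two ends of the path at B3LYP-D3(BJ)/def2-SVP in the gas phase that comes to 25.6 kcal/mol. The two sides apart show a reaction energy in electronic energy between the separate, relaxed molecules of the two sides at ωB97M-V/def2-TZVP//B3LYP-D3(BJ)/def2-SVP in the gas phase that comes to 21.0 kcal/mol. For this end point, the blind forecast of 22.0 kcal/mol for the reaction energy in electronic energy between the separate, relaxed molecules of the two sides at ωB97M-V/def2-TZVP//B3LYP-D3(BJ)/def2-SVP in the gas phase was 1.0 kcal/mol too high, which counts as a hit.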